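`C[C:4]#[N+:2][N-:8][C:5](C1OCCO1)=[CH2:6]`

Methyl sits on C4 and a dioxolane ring sits on C5, attached through the ring carbon that lies between its two oxygens: `C[C:4]#[N+:2][N-:8][C:5](C1OCCO1)=[CH2:6]>>C[C:4]1=[N:2][N:8]=[C:5](C2OCCO2)[CH2:6]1`. C6 carries two hydrogens and nothing else, a plain methylene end. The reactant is an open chain running C4, N2, N8, C5, C6, with a formal plus on N2 and a formal minus on N8. C4 is triply bonded to N2, N2 is singly bonded to N8, N8 is singly bonded to C5, and C5 is doubly bonded to C6. The methyl-bearing carbon at one end of this stretch and the methylene carbon at the other end are the two atoms that meet. C4-C6 forms, and that is the one new bond in the drawing. In the same step C4-N2 drops to a double bond, N8-C5 rises to a double bond, and C5-C6 drops to a single bond. The product is an uncharged five-membered ring holding two neighbouring nitrogens, and C6 is now a ring methylene bonded to both C4 and C5.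

We have computed 36 reactions of this reaction's class ourselves and counted them into a card (a summary in numbers, counted over reactions of one class); as drawn, each of them is a 1,5-electrocyclisation of an N-vinyl nitrile imine; without exception they start from an N-vinyl nitrile imine with methyl on the nitrile carbon and a group on the vinyl carbon that bears nitrogen. Energies are electronic energies at ωB97M-V/def2-TZVP//B3LYP-D3(BJ)/def2-SVP in the gas phase; a barrier counts from the minimum at the reactant end of the path. The card's barriers have a median of 14.4 kcal/mol; eight of ten lie between 12.4 kcal/mol and 15.4 kcal/mol. The card checks itself: one member is left out and estimated by the median of the rest, and so each in turn; the mean miss is 0.9 kcal/mol, and 86% of the members are met within two kcal/mol. Made without this reaction, the estimate is 14.3 kcal/mol. For this reaction the calculation gives a barrier of 15.3 kcal/mol. This reaction's barrier falls at the upper edge of the span of eight of ten of the card's barriers, within 0.1 kcal/mol of that end. 1.0 kcal/mol too low: so the estimate came out, a miss about as large as the card's mean error of 0.9 kcal/mol. At the saddle point, eight of ten of the card's reactions show C4-C6 at 2.40 Å to 2.48 Å; estimate 2.42 Å, calculation 2.39 Å.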